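Which bonds change in `[H]/N=[C:9](\N)[CH2:2][NH:4][N:7](C)C>>[NH:4]=[CH2:2].[H]/N=[C:9](\N)[N:7](C)C`, and how high is the barrier of this step?

At the saddle point the bonds change in a ring of four reacting atoms, C2, C9, N7 and N4, taken in that order round the ring. The class of this step gathers steps that start from one molecule, drawn from a public data set and recomputed at one level, in each of which, as here, a carbon-nitrogen bond forms, a carbon-carbon bond breaks, a nitrogen-nitrogen bond breaks and a carbon-nitrogen single bond becomes a double bond. The class takes in which changing bonds share an atom and leaves out all else in a structure; in size the members go up to 9 non-hydrogen atoms.

The reactant `[H]/N=[C:9](\N)[CH2:2][NH:4][N:7](C)C` is a single open chain. Its end carbon C9 carries an imino nitrogen with one hydrogen, an amino nitrogen and the methylene carbon C2. C2 is bonded to N4, which bears one hydrogen, and N4 is bonded to N7, which bears two methyl groups, so that N4 and N7 make up a hydrazine unit in the middle of the chain. In the step N7 passes from N4 to C9: N7-C9 forms and N7-N4 breaks. C2-C9 breaks as well, and C2-N4 rises to a double bond. Two molecules result. One is methanimine, `[CH2:2]=[NH:4]`, whose new double bond joins C2, now bearing two hydrogens and no other atom, to N4, now bearing one hydrogen and no other atom. The other is the guanidine `[H]/N=[C:9](\N)[N:7](C)C`, in which C9 now bears three nitrogens, the new one being N7 with its two methyl groups.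

The two barriers told here count from the minimum at the reactant end of the path; in this class one molecule passes through the saddle point; all at B3LYP-D3(BJ)/def2-SVP in the gas phase, the geometries and harmonic frequencies too. No vibration is ever at rest; what all of them keep at absolute zero is the zero-point energy, and its change enters the barrier. This step has an electronic barrier of 76.2 kcal/mol; with zero-point energy it stands at 73.7 kcal/mol: a correction of -2.5 kcal/mol. Among 55 steps of this class the correction runs from -3.9 kcal/mol to -1.9 kcal/mol in four cases of five, with -3.0 kcal/mol as its median; the step told here lies inside that range. An estimate for a further step of the class: its electronic barrier with 3.0 kcal/mol taken off, give or take 1.1 kcal/mol; at least four counted steps in five bear that out. What the median correction gives here, 73.2 kcal/mol, misses the computed 73.7 kcal/mol by 0.5 kcal/mol: inside the margin.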